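At the reactant end of the path stands `c1c[cH:8][c:4]([NH2:5])[o:1]1`, a ring of five atoms made up of one oxygen and four carbons. The amino nitrogen N5 is bonded to C4. C4 has two neighbours in the ring, the oxygen O1 on one side and the carbon C8 on the other, and C8 carries one hydrogen.

The product is `C1=C[C@@H:8]([NH2:5])[C-:4]=[O+:1]1`. Here the amino group stands on C8, which keeps its hydrogen and is now a stereocentre. C4 has nothing outside the ring any more; it is drawn with a formal negative charge, and O1 with a formal positive one. Reading one structure against the other, N5-C8 forms and N5-C4 breaks. The nitrogen moves from one ring carbon to its neighbour, so the reacting atoms N5, C4 and C8 make a ring of three atoms at the transition state.

Three things are open. Where on the way does the transition state lie? How high is it? And do the two bonds to nitrogen change in one motion, or one after the other?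

To follow bonds that are neither there nor gone, a measure is needed: the charges are IAO charges and the bond orders are of Wiberg's kind, in the IAO basis. The heights along the way need a convention too: energies are given in electronic energy at B3LYP-D3(BJ)/def2-SVP in the gas phase, unless something else is named, and a barrier is counted from the minimum at the reactant end of the path.

The place to look is the triangle itself, with nitrogen held between its old carbon and its new one. How long is each of the two bonds to nitrogen at the top of the climb, and what is left of the old one? The calculation gives the answer in one view: at 22% of the stretch of the path in which the bonds change the electronic energy at B3LYP-D3(BJ)/def2-SVP in the gas phase is 87.9 kcal/mol above the minimum at the reactant end of the path, with N5-C8 at 1.75 Å (bond order 0.57), N5-C4 at 1.53 Å (0.88).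

That point is the transition state, and for the climb the calculation gives a barrier of 87.9 kcal/mol in electronic energy above the minimum at the reactant end of the path at B3LYP-D3(BJ)/def2-SVP in the gas phase. An energy on the same geometry with the second method gives a barrier of 83.7 kcal/mol in electronic energy above the minimum at the reactant end of the path at ωB97M-V/def2-TZVP//B3LYP-D3(BJ)/def2-SVP in the gas phase.

Beyond the top the same two distances remain the thing to watch. The nitrogen is still attached on both sides, and the question is how the triangle is divided further on, and what the energy is there. According to the calculation, at 49% of the stretch of the path in which the bonds change the electronic energy at B3LYP-D3(BJ)/def2-SVP in the gas phase is 80.8 kcal/mol above the minimum at the reactant end of the path, with N5-C8 at 1.49 Å (bond order 0.89), N5-C4 at 1.72 Å (0.64).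

What remains is the manner of the journey. Is there a resting place between the making of one bond and the loss of the other? The calculation finds that the path runs in two stages through a single transition state, with no minimum between them.

That leaves the sequence of the two bonds to nitrogen, taken over the whole way from the amino group on one carbon to the amino group on the next. On this the calculation finds that along the path N5-C4 lags behind N5-C8.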